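Which ways can these two molecules add to each other, and how high is the barrier on each way?

Good question; let us begin with the drawings and leave the energies for later. The first molecule is `Cl[C:9]1=[CH:2][CH:5]=[CH:1]C1`. It is a five-membered ring in which C9 carries a chlorine and C1 carries only hydrogen, and a methylene group joins the two. Between them run the double bond C9-C2, the single bond C2-C5 and the double bond C5-C1, so C9 and C1 are the two ends of a diene. The second molecule is `O=C/[CH:6]=[CH:7]/Cl`. Its double bond joins C6, which carries the aldehyde group, to C7, which carries a chlorine.

Now look at the fork. Two bonds form in every path, and the reacting atoms form a ring of six atoms at the transition state. In every path C2-C5 rises to a double bond, and C9-C2, C5-C1 and C6-C7 each drop to a single bond. The meta paths make C9-C7 and C1-C6, and the ortho paths make C9-C6 and C1-C7. Each pairing comes in an endo and an exo form. The endo meta path ends at `O=C[C@@H]1[C@@H]2C=C[C@@](Cl)(C2)[C@H]1Cl`, the exo ortho path at `O=C[C@@H]1[C@@H](Cl)[C@H]2C=C[C@]1(Cl)C2`, the endo ortho path at `O=C[C@@H]1[C@@H](Cl)[C@@H]2C=C[C@@]1(Cl)C2` and the exo meta path at `O=C[C@H]1[C@@H]2C=C[C@@](Cl)(C2)[C@@H]1Cl`.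

What might one guess from the structures alone? The forecaster reasoned that the chlorine on C9 would act as a weak lone-pair donor and enlarge the frontier coefficient at C1. It reasoned that the aldehyde group would make C7 the most electrophilic carbon of the second molecule. The forecaster expected that the best pairing would be C1 with C7 and C9 with C6. The forecaster argued that meta paths would also suffer a little repulsion from joining the two chlorine-bearing carbons. The forecaster thought that an endo aldehyde group would interact with the developing pi system of the diene. It judged that this endo effect should weigh slightly more than the ortho preference. The forecaster expected that the barriers would rise from endo ortho through endo meta and exo ortho to exo meta.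

Barriers are counted from the separated molecules; unless something else is named they are given in electronic energy, in the gas phase, at ωB97M-V/def2-TZVP//B3LYP-D3(BJ)/def2-SVP. On the four barriers, the blind forecast that the barriers would rise in the order the endo ortho path, the endo meta path, the exo ortho path and the exo meta path holds as far as the calculation tells them apart: in rising order of the barrier in electronic energy above the separated molecules at ωB97M-V/def2-TZVP//B3LYP-D3(BJ)/def2-SVP in the gas phase: the endo ortho path, 13.3 kcal/mol; the exo meta path, 14.9 kcal/mol, and the endo meta path, 15.2 kcal/mol, and the exo ortho path, 15.2 kcal/mol, about the same.

Now let us follow each path to its transition state. The bond orders are of Wiberg's kind, in the IAO basis, at B3LYP-D3(BJ)/def2-SVP. Take the endo meta path to begin with. C1-C6 at the transition state of the endo meta path, 2.35 Å, is longer than C9-C7, 2.11 Å. In bond order, C9-C7 stands at 45% of its change in bond order at the transition state of the endo meta path, and C1-C6 stands at 32% of its change in bond order.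

The exo ortho path pairs the atoms the other way, C9 with C6 and C1 with C7. C1-C7 at the transition state of the exo ortho path, 2.05 Å, is shorter than C9-C6, 2.51 Å. Measured by bond order, C9-C6 stands at 25% of its change in bond order at the transition state of the exo ortho path, and C1-C7 stands at 48% of its change in bond order. At the transition state of the exo ortho path, C9-C6 is less advanced than C1-C7.

The endo ortho path has the same pairing of atoms. C1-C7 at the transition state of the endo ortho path, 1.99 Å, is shorter than C9-C6, 2.63 Å. Its bond orders tell us that C9-C6 stands at 19% of its change in bond order at the transition state of the endo ortho path, and C1-C7 stands at 52% of its change in bond order. At the transition state of the endo ortho path, C9-C6 is less advanced than C1-C7.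

That leaves the exo meta path, with the pairing we met at the start. C9-C7 at the transition state of the exo meta path, 2.12 Å, is shorter than C1-C6, 2.36 Å. On the bond-order scale, C9-C7 stands at 43% of its change in bond order at the transition state of the exo meta path, and C1-C6 stands at 32% of its change in bond order. Seen across the whole set, the transition state is early in all four paths.

Let us set the paths side by side. The endo ortho path is favoured over the exo meta path, of the paths computed, and the barrier in electronic energy above the separated molecules at ωB97M-V/def2-TZVP//B3LYP-D3(BJ)/def2-SVP in the gas phase of the exo meta path lies 1.6 kcal/mol above that of the endo ortho path. For the exo ortho path, the barrier in electronic energy above the separated molecules at ωB97M-V/def2-TZVP//B3LYP-D3(BJ)/def2-SVP in the gas phase of the exo ortho path lies 1.9 kcal/mol above that of the endo ortho path. For the endo meta path, the barrier in electronic energy above the separated molecules at ωB97M-V/def2-TZVP//B3LYP-D3(BJ)/def2-SVP in the gas phase of the endo meta path lies 1.9 kcal/mol above that of the endo ortho path. Across the series the calculation has a range of 1.9 kcal/mol between the lowest and the highest value of the barrier in electronic energy above the separated molecules at ωB97M-V/def2-TZVP//B3LYP-D3(BJ)/def2-SVP in the gas phase in the series.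

What about the products of the four paths? In rising order of the reaction energy in electronic energy between the separate, relaxed molecules of the two sides at ωB97M-V/def2-TZVP//B3LYP-D3(BJ)/def2-SVP in the gas phase: the endo ortho path, -31.4 kcal/mol, and the exo ortho path, -31.0 kcal/mol, and the exo meta path, -30.8 kcal/mol, about the same; the endo meta path, -29.7 kcal/mol.

Finally, you can read the same saddle points once more with the energies of the geometry calculation. The endo meta path has a barrier on the endo meta path of 8.8 kcal/mol in electronic energy above the separated molecules at B3LYP-D3(BJ)/def2-SVP in the gas phase. Next to it stands a barrier on the exo ortho path of 8.0 kcal/mol in electronic energy above the separated molecules at B3LYP-D3(BJ)/def2-SVP in the gas phase. Then comes a barrier on the endo ortho path of 6.4 kcal/mol in electronic energy above the separated molecules at B3LYP-D3(BJ)/def2-SVP in the gas phase. The set closes with a barrier on the exo meta path of 8.4 kcal/mol in electronic energy above the separated molecules at B3LYP-D3(BJ)/def2-SVP in the gas phase.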